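How far apart in energy do the endo and exo transition states lie when `[CH2:2]=[CH:5][C:8](=[O:1])C1CC1` adds to `[CH:4]1=[CH:9]CC1`? The ketone carries a chain of four atoms that take part: the oxygen O1, the carbonyl carbon C8, the neighbouring vinyl carbon C5 and the terminal methylene carbon C2. C8 also bears a cyclopropyl group, which stays attached from start to finish. The other molecule is a four-membered ring with one double bond, C9-C4, and two methylene groups. With labels on the reacting atoms, the reaction is `C1CC1[C:8]([CH:5]=[CH2:2])=[O:1].C1C[CH:4]=[CH:9]1>>C1CC1[C:8]1=[CH:5][CH2:2][C@H:9]2CC[C@H:4]2[O:1]1`. Reading the drawings across the arrow, two bonds form: C2-C9 joins the methylene end of the chain to one alkene carbon, and O1-C4 joins the oxygen to the other. The drawings also show that C8-O1 drops to a single bond, C2-C5 drops to a single bond, C9-C4 drops to a single bond and C5-C8 rises to a double bond. The product `[CH:5]1=[C:8](C2CC2)[O:1][C@@H:4]2CC[C@@H:9]2[CH2:2]1` contains a six-membered ring of O1, C8, C5, C2, C9 and C4, and that ring shares C9-C4 with the four-membered ring. The cyclopropyl group remains on C8, now a carbon of the double bond.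

Nothing in this list separates the two paths: each makes the same two bonds and arrives at the same product. They go by different names, endo and exo, and at the transition state of each the reacting atoms form a ring of six atoms. Several matters are open. What barrier does each path show? Do the two paths differ on the product side? At each transition state, which of the two new bonds has come further? And do the bond changes or the charges on the reacting atoms set one path apart from the other?

What follows is electronic energy at ωB97M-V/def2-TZVP on geometries from B3LYP-D3(BJ)/def2-SVP in the gas phase wherever nothing else is named, with each barrier counted from the separated molecules. In the calculation, from the endo path to the exo path the barrier in electronic energy above the separated molecules at ωB97M-V/def2-TZVP//B3LYP-D3(BJ)/def2-SVP in the gas phase goes up by 1.7 kcal/mol, from 19.8 kcal/mol to 21.5 kcal/mol. With those two barriers in hand, the endo path is favoured over the exo path, of the paths computed. On the product side, where both paths reach the same molecule, the reaction energy in electronic energy between the separate, relaxed molecules of the two sides at ωB97M-V/def2-TZVP//B3LYP-D3(BJ)/def2-SVP in the gas phase on the endo path, -32.8 kcal/mol, and that on the exo path, -32.8 kcal/mol, are about the same.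

The remaining questions concern the transition states themselves: how much of each bond change has happened there, and how the charge is spread over the reacting atoms. The charges are IAO charges and the bond orders are of Wiberg's kind, in the IAO basis, at B3LYP-D3(BJ)/def2-SVP. Placed along the reaction coordinate, the transition state is early in both paths. Which new bond has come further on the endo path? At the endo transition state, C2-C9 is further along than O1-C4. And the exo path? C2-C9 is further along than O1-C4 at the exo transition state. Do the two transition states part on the shares of bond change, or on the charges of C2, O1, C9 and C4? The two paths are about the same in the share of its change in bond order that C2-C9 has made, the share of its change in bond order that O1-C4 has made, the charge on C2, the charge on O1, the charge on C9 and the charge on C4, all at the transition state. The optimised structures carry a second pair of barriers as well: the barrier in electronic energy above the separated molecules at B3LYP-D3(BJ)/def2-SVP in the gas phase on the endo path, 13.7 kcal/mol, is lower than that on the exo path, 14.9 kcal/mol.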